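`CC/[C:3](=[CH:6]/[CH:2]=[N:5]/C)[O:4][SiH:1](C)C`

Which bonds have to be made and broken? Read the labels on this reaction, and you find N5-Si1 to make and O4-Si1 to break: `CC/[C:3](=[CH:6]/[CH:2]=[N:5]/C)[O:4][SiH:1](C)C>>CC[C:3](/[CH:6]=[CH:2]\[N:5](C)[SiH:1](C)C)=[O:4]`.

As drawn, from left to right, this step is a 1,5-shift of a silyl group from oxygen to nitrogen.

What are you looking at on the left? One open chain. C3 carries an ethyl group and O4, and it is doubly bonded to C6. C6 and C2 each carry a hydrogen and are joined by a single bond. C2 is doubly bonded to N5, and N5 carries a methyl group. O4 links C3 to Si1, and Si1 carries one hydrogen and two methyl groups. Which atoms lie between O4 and N5? C3, C6 and C2.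

What is new in the product? O4 is now a carbonyl oxygen: C3-O4 rises to a double bond, C6-C3 drops to a single bond, C2-C6 rises to a double bond, and N5-C2 drops to a single bond. N5 now bears C2, its methyl group and Si1.

In this class one molecule passes through the saddle point; its barriers here are measured from the reactant at its lowest located minimum, at B3LYP-D3(BJ)/def2-SVP, on that level's own geometries and harmonic frequencies, the gas ideal at 1 atm, 298.15 K. The Gibbs free energy of activation is the electronic barrier plus the changes in zero-point energy and thermal enthalpy, plus the entropy term, which is minus the temperature times the change in entropy. For this step the calculation gives 2.8 kcal/mol in electronic energy and 3.9 kcal/mol in free energy: its correction is +1.1 kcal/mol. +1.3 kcal/mol is the entropy term by itself: translation and nearly all rotation of the single molecule carry through to the saddle point unchanged. +2.3 kcal/mol is the median correction over 65 of the class's steps, and +1.5 kcal/mol to +3.5 kcal/mol holds four in five of them; the step told here lies under that range. An estimate for a further step of the class: its electronic barrier and 2.3 kcal/mol on top, give or take 1.2 kcal/mol; at least four counted steps in five bear that out. Here: 5.1 kcal/mol by the sum, 3.9 kcal/mol by the calculation: 1.2 kcal/mol apart, inside the margin; the margin is the longer of that range's two sides from the median, so a step beyond the end nearer the median can still lie inside it.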